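`C[C:8](=[CH2:9])[CH2:6][S@@:5](C)=[N:4]C(=O)c1ccc(Br)cc1`

A: C9-N4 has to form and C6-S5 has to break in `C[C:8](=[CH2:9])[CH2:6][S@@:5](C)=[N:4]C(=O)c1ccc(Br)cc1>>C[C:8]([CH2:9][N:4](C(=O)c1ccc(Br)cc1)[S:5]C)=[CH2:6]`.

B: What of the carbons between those two ends?

A: C8-C6 rises to a double bond and C9-C8 drops to a single bond. C9 carries the nitrogen in the product, and C6 is left as a methylene end of the new alkene. Sulfur and nitrogen stay bonded to each other as S5-N4 drops to a single bond, the sulfur keeps its methyl group and the nitrogen keeps its bromobenzoyl group.

B: What do we call the step?

A: As drawn, from left to right, this step is a [2,3] rearrangement of an allyl sulfilimine to an N-allyl sulfenamide.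

B: Where does the geometry come from?

A: The saddle point and the minima on both sides were optimised at B3LYP-D3(BJ)/def2-SVP; every other level in this comparison is a single point on those geometries.

B: Then two questions are open. How far does each other level shift the barrier from the value at the geometry's own level, and how high does the barrier stand at each?

A: We need the convention for that. Unless something else is named, an energy here is an electronic energy at B3LYP-D3(BJ)/def2-SVP in the gas phase and a barrier is counted from the reactant at its lowest located minimum.

B: What does M06-2X/def2-TZVP do?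

A: In the calculation, going from B3LYP-D3(BJ)/def2-SVP to M06-2X/def2-TZVP//B3LYP-D3(BJ)/def2-SVP, in electronic energy in the gas phase, raises the barrier, counted from the reactant at its lowest located minimum, by 9.9 kcal/mol.

B: And PBE0-D3(BJ)/def2-SVP, then PBE0-D3(BJ)/def2-TZVP?

A: For the first of those, going from B3LYP-D3(BJ)/def2-SVP to PBE0-D3(BJ)/def2-SVP//B3LYP-D3(BJ)/def2-SVP, in electronic energy in the gas phase, raises the barrier, counted from the reactant at its lowest located minimum, by 3.9 kcal/mol. Taking the second, going from B3LYP-D3(BJ)/def2-SVP to PBE0-D3(BJ)/def2-TZVP//B3LYP-D3(BJ)/def2-SVP, in electronic energy in the gas phase, raises the barrier, counted from the reactant at its lowest located minimum, by 7.3 kcal/mol.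

B: And ωB97M-V/def2-TZVP, then ωB97X-D/def2-SVP?

A: Taking the first, going from B3LYP-D3(BJ)/def2-SVP to ωB97M-V/def2-TZVP//B3LYP-D3(BJ)/def2-SVP, in electronic energy in the gas phase, raises the barrier, counted from the reactant at its lowest located minimum, by 11.2 kcal/mol. For the second, going from B3LYP-D3(BJ)/def2-SVP to ωB97X-D/def2-SVP//B3LYP-D3(BJ)/def2-SVP, in electronic energy in the gas phase, raises the barrier, counted from the reactant at its lowest located minimum, by 6.9 kcal/mol.

B: Now the barriers themselves, level by level?

A: In the computed energies, with the saddle point and the minima on both sides kept as optimised at B3LYP-D3(BJ)/def2-SVP, the barrier in electronic energy above the reactant at its lowest located minimum in the gas phase comes to 17.4 kcal/mol at B3LYP-D3(BJ)/def2-SVP, 27.3 kcal/mol at M06-2X/def2-TZVP, 21.3 kcal/mol at PBE0-D3(BJ)/def2-SVP, 24.7 kcal/mol at PBE0-D3(BJ)/def2-TZVP, 28.6 kcal/mol at ωB97M-V/def2-TZVP and 24.3 kcal/mol at ωB97X-D/def2-SVP.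

B: What reaction energy goes with each level, in the same order?

A: The step comes out with a reaction energy of -22.4 kcal/mol between the reactant and the product, each at its lowest located minimum, in electronic energy at B3LYP-D3(BJ)/def2-SVP in the gas phase. Next comes a reaction energy of -16.7 kcal/mol between the reactant and the product, each at its lowest located minimum, in electronic energy at M06-2X/def2-TZVP//B3LYP-D3(BJ)/def2-SVP in the gas phase. Then there is a reaction energy of -22.1 kcal/mol between the reactant and the product, each at its lowest located minimum, in electronic energy at PBE0-D3(BJ)/def2-SVP//B3LYP-D3(BJ)/def2-SVP in the gas phase. The calculation also has a reaction energy of -13.8 kcal/mol between the reactant and the product, each at its lowest located minimum, in electronic energy at PBE0-D3(BJ)/def2-TZVP//B3LYP-D3(BJ)/def2-SVP in the gas phase. After that stands a reaction energy of -16.0 kcal/mol between the reactant and the product, each at its lowest located minimum, in electronic energy at ωB97M-V/def2-TZVP//B3LYP-D3(BJ)/def2-SVP in the gas phase. The last entry is a reaction energy of -24.7 kcal/mol between the reactant and the product, each at its lowest located minimum, in electronic energy at ωB97X-D/def2-SVP//B3LYP-D3(BJ)/def2-SVP in the gas phase.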